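`[CH2:5]=[N+:1]=[N-:4].C[C:9]#[C:6]c1ccc(Cl)cc1`

Two bonds have to be made here, C5-C9 and N4-C6, in the step `[CH2:5]=[N+:1]=[N-:4].C[C:9]#[C:6]c1ccc(Cl)cc1>>C[C:9]1=[C:6](c2ccc(Cl)cc2)[N:4]=[N:1][CH2:5]1`. Let us read the atoms off the board. C5 is the methylene end of `[CH2:5]=[N+:1]=[N-:4]`, N1 is the nitrogen next to it and N4 is the terminal one. In `C[C:9]#[C:6]c1ccc(Cl)cc1`, C9 carries the methyl group and C6 carries the chlorinated benzene ring. So the methylene end of one molecule joins the methyl-bearing carbon of the other, and the terminal nitrogen joins the carbon that holds the ring. C5-N1 drops to a single bond, and C9-C6, a triple bond on the left, is a double bond in `C[C:9]1=[C:6](c2ccc(Cl)cc2)[N:4]=[N:1][CH2:5]1`. At the saddle point the reacting atoms form a ring of five atoms: C5, N1, N4, C6 and C9. The step drawn here, read from left to right, is a 1,3-dipolar cycloaddition of a diazo compound to an alkyne.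

We have one set of geometries to work with. The saddle point and the minima on both sides are optimised at B3LYP-D3(BJ)/def2-SVP, and every other level is a single point on those geometries. How high is the saddle point above the two molecules we start from? And how far does that number differ from one level to the next? Before we write any energy, we fix the convention: unless something else is named, barriers are counted from the separated molecules and given in electronic energy, in the gas phase, at B3LYP-D3(BJ)/def2-SVP.

At the geometry's own level we write a barrier of 15.7 kcal/mol above the separated molecules, in electronic energy at B3LYP-D3(BJ)/def2-SVP in the gas phase. The first single point on these geometries comes to a barrier of 21.6 kcal/mol above the separated molecules, in electronic energy at B3LYP/def2-SVP//B3LYP-D3(BJ)/def2-SVP in the gas phase. The second brings a barrier of 17.4 kcal/mol above the separated molecules, in electronic energy at B3LYP-D3(BJ)/def2-TZVP//B3LYP-D3(BJ)/def2-SVP in the gas phase. The third brings a barrier of 19.2 kcal/mol above the separated molecules, in electronic energy at ωB97M-V/def2-TZVP//B3LYP-D3(BJ)/def2-SVP in the gas phase. The fourth line on the board is a barrier of 19.1 kcal/mol above the separated molecules, in electronic energy at ωB97X-D/6-311+G(d,p)//B3LYP-D3(BJ)/def2-SVP in the gas phase.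

What about the other end of the step, where the relaxed product stands? We take the levels in the same order and begin with a reaction energy of -52.8 kcal/mol between the separate, relaxed molecules of the two sides, in electronic energy at B3LYP-D3(BJ)/def2-SVP in the gas phase. Beside it we put a reaction energy of -45.9 kcal/mol between the separate, relaxed molecules of the two sides, in electronic energy at B3LYP/def2-SVP//B3LYP-D3(BJ)/def2-SVP in the gas phase. Next comes a reaction energy of -47.6 kcal/mol between the separate, relaxed molecules of the two sides, in electronic energy at B3LYP-D3(BJ)/def2-TZVP//B3LYP-D3(BJ)/def2-SVP in the gas phase. Then we have a reaction energy of -55.1 kcal/mol between the separate, relaxed molecules of the two sides, in electronic energy at ωB97M-V/def2-TZVP//B3LYP-D3(BJ)/def2-SVP in the gas phase. The column closes with a reaction energy of -55.7 kcal/mol between the separate, relaxed molecules of the two sides, in electronic energy at ωB97X-D/6-311+G(d,p)//B3LYP-D3(BJ)/def2-SVP in the gas phase.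

Now we return to the barrier and take the shifts against the geometry's own level, one at a time. We pair the dispersion term with the first single point, where at B3LYP-D3(BJ)/def2-SVP, in electronic energy, the D3(BJ) dispersion term lowers the barrier, counted from the separated molecules, by 5.9 kcal/mol. For the second single point, in electronic energy in the gas phase, the change from B3LYP-D3(BJ)/def2-SVP to B3LYP-D3(BJ)/def2-TZVP//B3LYP-D3(BJ)/def2-SVP raises the barrier, counted from the separated molecules, by 1.7 kcal/mol. For the third, in electronic energy in the gas phase, the change from B3LYP-D3(BJ)/def2-SVP to ωB97M-V/def2-TZVP//B3LYP-D3(BJ)/def2-SVP raises the barrier, counted from the separated molecules, by 3.5 kcal/mol. And for the fourth, in electronic energy in the gas phase, the change from B3LYP-D3(BJ)/def2-SVP to ωB97X-D/6-311+G(d,p)//B3LYP-D3(BJ)/def2-SVP raises the barrier, counted from the separated molecules, by 3.4 kcal/mol.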